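A first look at the structures: `CN(C)C(=O)[C:4]1=[CH:1][C@H:6](C)[O:2][C:9](=O)[CH2:8]1>>CN(C)C(=O)[C:4](/[CH:1]=[CH:6]\C)=[CH2:8].O=[C:9]=[O:2]`.

The forecaster thought of a ring that comes apart in one move. I want that ring clear before I go on. The left-hand molecule holds a six-membered ring. Going round it I meet C4, C1, C6, O2, C9 and C8. C4 carries the dimethylamide group and a double bond to C1. C6 carries the methyl group and is bonded to O2. C9 is the carbonyl carbon, bonded to O2 and to C8. C8 is a methylene joined to C4. On the right stand a diene and carbon dioxide. The diene keeps the dimethylamide group on C4.

Now the bookkeeping. Two bonds must break: C8-C9 and C6-O2. C8-C4 rises to a double bond. C1-C6 rises to a double bond as well. C4-C1 drops to a single bond. O2-C9 rises to a double bond in the carbon dioxide. I commit to that list and name the step.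

The step drawn here, read from left to right, is a retro-hetero-Diels-Alder loss of carbon dioxide from a 3,6-dihydro-2-pyranone to a diene.

Back to the forecaster, who had only these drawings. The forecaster pictured C6-O2 and C8-C9 breaking in one move. It reasoned that six electrons would travel around the ring. It thought no charged intermediate would be needed. The forecaster reasoned that two sigma bonds must be largely broken before the new pi systems form. It expected the electronic barrier to come from that cost. The forecaster thought the methyl group and the conjugating amide should take a little off the barrier.

Then the forecaster turned to the two stretching bonds. It argued that a stretched C6-O2 would leave slightly cationic character on C6. The methyl group and the developing double bond to C1 should ease that. The forecaster expected C8 to take on negative or radical-like character as C8-C9 stretched. It thought the amide on C4 should help C8. The forecaster expected C8-C9 to be stretched somewhat further than C6-O2 at the saddle point. It judged that the saddle point would be central, roughly midway along the path.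

That is the whole forecast. I turn to the energies now, and I fix their terms once. What follows is electronic energy at ωB97M-V/def2-TZVP on geometries from B3LYP-D3(BJ)/def2-SVP in the gas phase wherever nothing else is named, with each barrier counted from the reactant at its lowest located minimum.

For the overall step I note a reaction energy of 5.0 kcal/mol in electronic energy between the separate, relaxed molecules of the two sides at ωB97M-V/def2-TZVP//B3LYP-D3(BJ)/def2-SVP in the gas phase. Now the climb itself. The saddle point stands at a 47.8 kcal/mol barrier in electronic energy above the reactant at its lowest located minimum at ωB97M-V/def2-TZVP//B3LYP-D3(BJ)/def2-SVP in the gas phase. The blind forecast of 37.0 kcal/mol for the barrier in electronic energy above the reactant at its lowest located minimum at ωB97M-V/def2-TZVP//B3LYP-D3(BJ)/def2-SVP in the gas phase was 10.8 kcal/mol too low.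

Next I want the geometry of that saddle point, one bond at a time. I start with a C8-C9 distance of 1.52 Å at the reactant end of the path. The optimised saddle point has a C8-C9 distance of 1.74 Å at the transition state. The forecast of 2.25 Å for C8-C9 was 0.51 Å too long.

Now the carbon-oxygen bond. Its starting point is a C6-O2 distance of 1.44 Å at the reactant end of the path. At the saddle point I find a C6-O2 distance of 2.29 Å at the transition state. The forecast of 2.05 Å for C6-O2 was 0.24 Å too short.

Distances alone are only part of it. How far has each bond come? Bond orders are Wiberg bond orders in the IAO basis and charges are IAO charges, at B3LYP-D3(BJ)/def2-SVP. For the two breaking bonds I find a bond order of 0.64 for C8-C9 at the transition state and a bond order of 0.22 for C6-O2. For the three carbon-carbon bonds that change order I find a bond order of 1.24 for C8-C4, a bond order of 1.45 for C1-C6 and a bond order of 1.42 for C4-C1. The departing carbonyl end shows a bond order of 1.52 for O2-C9.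

What about the oxygen of that end? The calculation has a charge of -0.34 e on O2 at the reactant end of the path and then a charge of -0.47 e on O2 at the transition state. Its carbon partner goes with a charge of 0.52 e on C9 at the reactant end of the path and then a charge of 0.53 e on C9 at the transition state.

Now the shape of the whole event. The path has a single stage. Along the path C6-O2 changes before C8-C9. C8-C9 has made 33% of its change in bond order at the transition state. C6-O2 has made 76% of its change in bond order. The two breaking bonds have made 55% of their change in bond order on average. The blind forecast that the transition state would be central holds: the transition state is central.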